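The groups in `CO[C@@H:1]1[C:3](=O)[CH:8]=[C:9]1c1ccco1>>CO/[CH:1]=[C:9](/c1ccco1)[CH:8]=[C:3]=O` come straight off the drawing: C1 carries a methoxy group and one hydrogen, and it is the one stereocentre in the reactant. C3, its neighbour, is the carbonyl carbon. C8 carries one hydrogen and is joined to C3 on one side and, by the drawn double bond, to C9 on the other. C9 carries the furan ring, attached through the ring carbon next to the furan oxygen, and closes back onto C1. So the four carbons C1, C3, C8 and C9 make a four-membered ring, a cyclobutenone with the furan ring on the alkene carbon across the ring from the carbonyl carbon.

Now read across the arrow. Nothing enters or leaves, so the product is an isomer of the reactant. One bond breaks and none forms: C3-C1 breaks, and that opens the ring into a chain that runs C1, C9, C8, C3. The other three changes are changes of order. C3-C8 rises to a double bond, so C3 now has double bonds to C8 and to its oxygen, which makes it a ketene carbon. C9-C1 rises to a double bond, and C8-C9 drops to a single bond. C1 is no longer a stereocentre: it is an alkene carbon bearing the methoxy group and its hydrogen. The product as drawn has the methoxy group and the furan ring on opposite sides of the C9-C1 double bond. The furan ring and the methoxy group are otherwise the same on both sides, and the carbon-oxygen double bond at C3 is drawn double on both sides. The product is a vinylketene. One saddle point joins the two structures.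

Energies are electronic, at B3LYP-D3(BJ)/def2-SVP; the barrier is counted from the minimum at the reactant end of the path; each number in a solvent rests on single points at the gas-phase geometries and is set against the gas phase; 0.5 kcal/mol or less counts as about the same. The bond at stake is C3-C1, the one ring bond lost in the step. The calculation finds a barrier of 31.8 kcal/mol in the gas phase. The conductor-like model raises the barrier by 1.9 kcal/mol in acetonitrile and raises it by 1.1 kcal/mol in toluene. SMD raises the barrier by 2.2 kcal/mol in acetonitrile and raises it by 1.4 kcal/mol in toluene. For each solvent the two continuum models, the conductor-like one and SMD, give barriers within 0.5 kcal/mol of each other. By charge is meant the IAO charge. The labelled atoms are the four ring carbons of the cyclobutenone as drawn, C1, C3, C8 and C9: C3-C1 breaks, C3-C8 and C9-C1 rise to double bonds, and C8-C9 drops to a single bond. The labelled atoms bear about as much charge, whatever its sign, at the transition state as at the reactant end of the path. In every 100 steps computed alike whose labelled atoms bear about as much charge, signs aside, at the transition state, acetonitrile in the conductor-like model lowers the barrier in 48, raises it in 17 and leaves it about the same in 35: this step belongs to the 17 with the higher barrier; in SMD acetonitrile raises this step's barrier.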